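The reaction as drawn, read from its reactant end, is `C[C:6]#[N+:9][CH2-:5].C[C:4]#[C:1]c1ccc(C#N)cc1>>C[C:6]1=[N:9][CH2:5][C:4](C)=[C:1]1c1ccc(C#N)cc1`. As drawn, from left to right, this step is a 1,3-dipolar cycloaddition of a nitrile ylide to an alkyne.

On the left stands `C[C:6]#[N+:9][CH2-:5]`. Its methylene carbon C5 carries a negative formal charge, N9 carries a positive formal charge, and a triple bond joins N9 to C6, which bears a methyl group. On the right stands `C[C:4]#[C:1]c1ccc(C#N)cc1`, which holds its triple bond between C4 and C1. C4 bears a methyl group. C1 bears a benzene ring, and that ring carries a cyano group para to C1.

The product as drawn, `C[C:6]1=[N:9][CH2:5][C:4](C)=[C:1]1c1ccc(C#N)cc1`, holds a ring of five atoms. Two bonds form: C6-C1 and C5-C4. C1-C4 and C6-N9 are each drawn as a triple bond on the left and as a double bond on the right. In the drawn product the aryl-bearing C1 stands next to C6 and the methyl-bearing C4 stands next to C5, so the drawing fixes which alkyne carbon meets which end of the other partner.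

For the energies along this path, barriers are counted from the complex of the two partners; unless something else is named they are given in electronic energy, in the gas phase, at B3LYP-D3(BJ)/def2-SVP. Likewise, by bond order is meant the Wiberg bond order in the IAO basis, by charge the IAO charge.

How high is the barrier on the way to the new ring? The calculation gives a 10.7 kcal/mol barrier in electronic energy above the complex of the two partners at B3LYP-D3(BJ)/def2-SVP in the gas phase. Beside it stands a 12.5 kcal/mol barrier in electronic energy above the complex of the two partners at ωB97M-V/def2-TZVP//B3LYP-D3(BJ)/def2-SVP in the gas phase. The path runs in one stage.

Where on the path does the transition state lie? The transition state lies at 27% of the stretch of the path in which the bonds change. How far have the bond changes come at the transition state? Judged by how far the bond changes have come at the transition state, 18% on average (under 40% early, over 60% late), the transition state is early; the per cent of the stretch says where it lies on the way, which is another measure.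

C6 and C1 belong to different partners, as do C5 and C4. The bonds to look at are C6-C1 and C5-C4: at 26% of the stretch of the path in which the bonds change the electronic energy at B3LYP-D3(BJ)/def2-SVP in the gas phase is 10.7 kcal/mol above the complex of the two partners, with C6-C1 at 2.54 Å (bond order 0.14), C5-C4 at 2.44 Å (0.22).

What lengths and bond orders do C6-C1 and C5-C4 reach on the descent from the barrier? At 77% of that stretch the energy is -32.7 kcal/mol, with C6-C1 at 2.00 Å (bond order 0.71), C5-C4 at 1.67 Å (0.91). At 77% of that stretch the path is not yet at its end: the energy there lies 50.9 kcal/mol above the minimum at the product end of the path. The calculation finds a reaction energy in electronic energy between the minima at the two ends of the path at B3LYP-D3(BJ)/def2-SVP in the gas phase that comes to -83.6 kcal/mol.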